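`[cH:5]1[cH:1][n:11][n:2][cH:9][n:7]1.C[C:8](C)=[CH2:4]>>C[C:8]1(C)[C@H:1]2[CH:5]=[N:7][C@H:9]([N:2]=[N:11]2)[CH2:4]1`

`[cH:5]1[cH:1][n:11][n:2][cH:9][n:7]1.CC(C)[C:8](C)=[CH2:4]>>CC(C)[C@:8]1(C)[C@H:1]2[CH:5]=[N:7][C@H:9]([N:2]=[N:11]2)[CH2:4]1`

Taken from left to right as drawn, each of the two reactions is a Diels-Alder reaction of an azine with an alkene or allene.

Both the methyl member and the isopropyl member start from one and the same six-membered azine ring with three nitrogen atoms. On the left-hand side of each reaction the ring atoms run C5, C1, N11, N2, C9, N7, and beside this ring stands an alkene whose methylene carbon C4 is double-bonded to C8. The right-hand side of each reaction is a single bicyclic molecule, in which the bridgeheads C1 and C9 are joined by the three bridges C5-N7, N11-N2 and C8-C4. Two bonds are new there, C1-C8 and C9-C4. No link between two atoms is lost. C8-C4 drops to a single bond; N11-N2 and C5-N7 each rise to a double bond; C1-N11, N2-C9, C5-C1 and C9-N7 each drop to a single bond. The one group that is changed stands on C8: the methyl member carries two methyl groups there, the isopropyl member one methyl group and one isopropyl group. On each side of the reaction, the changed group sits directly on C8, an atom whose bonds change.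

Which member has the lower, that is the more negative, reaction energy is said only for differences above 1.0 kcal/mol; what is compared throughout is the reaction energy at B3LYP-D3(BJ)/def2-SVP in the gas phase; the four numbers rest on the structures optimised at B3LYP-D3(BJ)/def2-SVP, on which the harmonic frequencies are computed at the same level; both reaction energies are defined alike: the difference between the separate, relaxed molecules of the two sides, with the left-hand side subtracted; each free energy is that of ideal gases at 1 atm and 298.15 K; where two molecules become one, the free motion of two is traded for vibration in one, and the entropy so lost puts the reaction energy in free energy above the electronic one. The methyl member's reaction energy in electronic energy amounts to -13.7 kcal/mol, the isopropyl member's to -13.2 kcal/mol; the two differ by 0.5 kcal/mol: too close to call. Taken in free energy, the reaction energy is 4.4 kcal/mol in the methyl member's case and 6.3 kcal/mol in the isopropyl member's; the two differ by 1.9 kcal/mol, with the methyl member the lower. The difference, the isopropyl member's reaction energy less the methyl member's, is itself a reaction energy: that of a formal exchange, the isopropyl member's reaction run forwards and the methyl member's run backwards. From electronic energy to free energy, +18.1 kcal/mol is the shift of the methyl member's reaction energy and +19.5 kcal/mol that of the isopropyl member's; the difference was +0.5 kcal/mol and becomes +1.9 kcal/mol: a change of 1.4 kcal/mol. For 319 counted pairs from 277 reactions of the class, one reaction energy shifts by 18.9 kcal/mol and a pair's difference by 0.6 kcal/mol (median sizes); in eight pairs out of ten the difference changes by 1.1 kcal/mol at most; for the 233 pairs that can be ranked in electronic energy, the ranking in free energy is the same in 213, reversed in none and too close to call in 20; this pair is one of the pairs counted for the class. Given a further pair from this class, estimate the difference in free energy by the one in electronic energy; eight times out of ten the two lie within 1.1 kcal/mol; of the 233 ranked pairs the ranking survives in 213; a difference changes by 0.6 kcal/mol in the median, a reaction energy on its own shifts by 18.9 kcal/mol: at least twice as much; whether the harmonic treatment is right in itself, these counts do not say. This pair's own difference changes by 1.4 kcal/mol between the two settings, outside the rule's 1.1 kcal/mol; no ranking can be given in electronic energy; in free energy the methyl member is the lower.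

How often such an estimate holds was counted on some computed cases of the class; for further cases it may hold less often.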